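In the cycloaddition `C/[CH:3]=[N+:8](/C)[O-:7].FC[C:6]#[CH:2]>>C[C@@H:3]1[N:8](C)[O:7][C:6](CF)=[CH:2]1`, what happens to the barrier and to the transition state when the fluorine on the alkyne's methylene group is exchanged for a 3-furyl ring?

The nitrone `C/[CH:3]=[N+:8](/C)[O-:7]` carries a methyl group on C3 and a methyl group on N8, and O7 is the formally negative oxygen on the positive N8. The alkyne `FC[C:6]#[CH:2]` ends in C2, which bears a hydrogen, and C6, which bears a methylene group with the fluorine on it. The partner of the 3-furyl member, `c1cc(C[C:6]#[CH:2])co1`, is drawn alike, with the furan ring in the place of the fluorine on that methylene. The two molecules meet in one ring: C3-C2 forms, O7-C6 forms, C2-C6 drops from a triple to a double bond, and C3-N8 drops to a single bond, which gives `C[C@H:3]1[CH:2]=[C:6](CF)[O:7][N:8]1C`, a ring of five atoms with the substituted methylene on C6. The changed group stands on no reacting atom: it sits on the methylene next to C6, and C3, C2 and O7 lie further off.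

The forecaster reasoned that the saturated methylene would damp the influence of either group. It pictured the alkyne as the partner whose empty orbital would matter most. It expected the fluorine to pull electron density inductively and to lower the energy of the acceptor orbital of the alkyne. That should tighten the main orbital interaction and pull the barrier down. The 3-furyl group was expected to be close to neutral and to offer no such activation. The forecaster concluded that the fluoro member should have the lower barrier, and it guessed a figure for the gap.

Unless something else is named, barriers are counted from the separated molecules and given in electronic energy, in the gas phase, at ωB97M-V/def2-TZVP//B3LYP-D3(BJ)/def2-SVP. On the direction of the effect, the blind forecast that the fluoro member would have the lower barrier holds: the barrier in electronic energy above the separated molecules at ωB97M-V/def2-TZVP//B3LYP-D3(BJ)/def2-SVP in the gas phase for the 3-furyl member, 13.3 kcal/mol, is higher than that for the fluoro member, 11.1 kcal/mol. The blind forecast of 1.3 kcal/mol for the gap by which the fluoro member would lie below the other, both barriers taken in electronic energy above the separated molecules at ωB97M-V/def2-TZVP//B3LYP-D3(BJ)/def2-SVP in the gas phase, came out 0.9 kcal/mol too small, which counts as a hit. For the pair, the barrier in electronic energy above the separated molecules at ωB97M-V/def2-TZVP//B3LYP-D3(BJ)/def2-SVP in the gas phase of the 3-furyl member lies 2.2 kcal/mol above that of the fluoro member.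

For the transition states, the bond orders are of Wiberg's kind, in the IAO basis and the charges are IAO charges, at B3LYP-D3(BJ)/def2-SVP. The transition state is early in both members. The varied group stands next to C6, the atom at which O7-C6 forms. Bond by bond, the two members are about the same in the share of its change in bond order that C3-C2 has made, the share of its change in bond order that O7-C6 has made, the charge on C3 and the charge on C2, all at the transition state. On C6 itself, the charge on C6 at the transition state of the 3-furyl member, 0.03 e, is more positive than that at the transition state of the fluoro member, 0.00 e. At the other end of that bond, the optimised structures have O7 with a charge of -0.45 e at the transition state of the fluoro member and O7 with a charge of -0.47 e at the transition state of the 3-furyl member.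

Where the step ends, the reaction energy in electronic energy between the separate, relaxed molecules of the two sides at ωB97M-V/def2-TZVP//B3LYP-D3(BJ)/def2-SVP in the gas phase for the fluoro member, -51.0 kcal/mol, and that for the 3-furyl member, -51.4 kcal/mol, are about the same. Finally, the barrier in electronic energy above the separated molecules at B3LYP-D3(BJ)/def2-SVP in the gas phase for the 3-furyl member, 7.5 kcal/mol, is higher than that for the fluoro member, 5.8 kcal/mol.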